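`N#Cc1ccc([N:3]=[N+:6]=[N-:8])cc1.C/[CH:1]=[CH:5]\[N+](=O)[O-]`

Five atoms make up the ring in which the bonds change, N3, N6 and N8 of the azide and C1 and C5 of the alkene, in the reaction `N#Cc1ccc([N:3]=[N+:6]=[N-:8])cc1.C/[CH:1]=[CH:5]\[N+](=O)[O-]>>C[C@H:1]1[N:3](c2ccc(C#N)cc2)[N:6]=[N:8][C@H:5]1[N+](=O)[O-]`. As drawn, from left to right, this step is a 1,3-dipolar cycloaddition of an azide to an alkene. N3 carries the aromatic ring with its cyano group, C1 carries the methyl group, and C5 carries the nitro group. Two bonds form, N3-C1 and N8-C5. C1-C5 drops to a single bond, and N3-N6 drops to a single bond as well. How high is the barrier to this ring closure? Which number does that word stand for once vibrations and a standard state enter? How far does it move from one level of theory to another?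

A first figure needs a convention: unless something else is named, an energy here is an electronic energy at ωB97M-V/def2-TZVP on geometries from B3LYP-D3(BJ)/def2-SVP in the gas phase and a barrier is counted from the separated molecules. On that footing the calculation finds a barrier that comes to 18.2 kcal/mol above the separated molecules, in electronic energy at ωB97M-V/def2-TZVP//B3LYP-D3(BJ)/def2-SVP in the gas phase. Zero-point energy comes next, with a barrier that comes to 19.3 kcal/mol above the separated molecules, in electronic energy with zero-point energy at ωB97M-V/def2-TZVP//B3LYP-D3(BJ)/def2-SVP in the gas phase. Enthalpy is the following kind, with a barrier that comes to 18.8 kcal/mol above the separated molecules, in enthalpy at ωB97M-V/def2-TZVP//B3LYP-D3(BJ)/def2-SVP in the gas phase.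

The free energy of activation is the difference in free energy between the saddle point and the separated molecules in their standard state, the quantity that transition-state theory carries into a rate constant. For this step the calculation arrives at a barrier that comes to 32.2 kcal/mol above the separated molecules, in free energy (harmonic, 1 atm) at ωB97M-V/def2-TZVP//B3LYP-D3(BJ)/def2-SVP in the gas phase. The same change of kind can be followed on the geometries' own level, where at B3LYP-D3(BJ)/def2-SVP in the gas phase, free energy (harmonic, 1 atm) in place of electronic energy raises the barrier, counted from the separated molecules, by 14.0 kcal/mol. A different treatment of the low modes yields a barrier that comes to 33.2 kcal/mol above the separated molecules, in free energy (low modes after Grimme, 1 atm) at ωB97M-V/def2-TZVP//B3LYP-D3(BJ)/def2-SVP in the gas phase. With the standard state changed in turn, the harmonic treatment shows a barrier that comes to 30.3 kcal/mol above the separated molecules, in free energy (harmonic, 1 M) at ωB97M-V/def2-TZVP//B3LYP-D3(BJ)/def2-SVP in the gas phase. Both choices made at once give a barrier that comes to 31.3 kcal/mol above the separated molecules, in free energy (low modes after Grimme, 1 M) at ωB97M-V/def2-TZVP//B3LYP-D3(BJ)/def2-SVP in the gas phase.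

Now the kind of energy stays fixed, the structures stay fixed, and the electronic method is what varies. Level after level on the same structures (the saddle point and the minima on both sides, from B3LYP-D3(BJ)/def2-SVP), the barrier in electronic energy above the separated molecules in the gas phase reads 12.8 kcal/mol at B3LYP-D3(BJ)/def2-SVP, 16.4 kcal/mol at B3LYP-D3(BJ)/def2-TZVP, 15.5 kcal/mol at PBE0-D3(BJ)/def2-TZVP and 18.2 kcal/mol at ωB97M-V/def2-TZVP. Staying with the same functional, set against B3LYP-D3(BJ)/def2-SVP, B3LYP-D3(BJ)/def2-TZVP//B3LYP-D3(BJ)/def2-SVP raises the barrier, counted from the separated molecules, by 3.6 kcal/mol; both barriers are in electronic energy in the gas phase. Changing the functional as well, set against B3LYP-D3(BJ)/def2-SVP, PBE0-D3(BJ)/def2-TZVP//B3LYP-D3(BJ)/def2-SVP raises the barrier, counted from the separated molecules, by 2.7 kcal/mol; both barriers are in electronic energy in the gas phase.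

There remains the place where the step leads. The ring closure carries a -17.3 kcal/mol reaction energy between the minima at the two ends of the path, in electronic energy at B3LYP-D3(BJ)/def2-SVP in the gas phase. The step ends with a -22.8 kcal/mol reaction energy between the minima at the two ends of the path, in electronic energy at ωB97M-V/def2-TZVP//B3LYP-D3(BJ)/def2-SVP in the gas phase.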